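`C[CH:4](N)[C:1](C)(C)[C:3](=O)O`

Notes to self, starting with the ring: at the saddle point four atoms, C1, C3, H4 and C4, make up the ring of the reacting atoms, and this is the reaction they belong to: `C[CH:4](N)[C:1](C)(C)[C:3](=O)O>>C[C:4](N)=[C:1](C)C.O=[CH:3]O`. The steps classed with this one are steps that start from one molecule, taken from two public data sets and computed anew; they share one pattern of bonds with it: a carbon-hydrogen bond forms, a carbon-carbon bond breaks, a carbon-hydrogen bond breaks and a carbon-carbon single bond becomes a double bond. The sorting looks at the changing bonds and at which of them share an atom, at nothing beyond in the molecule; the members hold up to 10 non-hydrogen atoms.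

The reactant `C[CH:4](N)[C:1](C)(C)[C:3](=O)O` is one neutral open-chain molecule, a carboxylic acid with an amino group on its chain. C3 is the carboxyl carbon: it carries the doubly bonded oxygen and the hydroxyl group, and its one bond to the chain is C1-C3. C1 is a quaternary carbon, bonded to C3, C4 and two methyl groups. C3 and C4 are both bonded to C1 and have no bond to each other. C4 bears a methyl group, the amino group and H4, the only hydrogen among the reacting atoms. Two bonds break, C4-H4 and C1-C3, and one forms, C3-H4. The new bond puts a hydrogen on C3 where C1 stood, and that carbon with its two oxygens is formic acid, `O=CO`. C1-C4 rises to a double bond, and the other product, `C[C:1](C)=[C:4](C)N`, is an enamine: the amino group and a methyl group on C4, two methyl groups on C1. One molecule has become two.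

In this class one molecule passes through the saddle point; its barriers here are measured from the minimum at the reactant end of the path, at B3LYP-D3(BJ)/def2-SVP, on that level's own geometries and harmonic frequencies, the gas ideal at 1 atm, 298.15 K. Zero-point energy, thermal enthalpy and entropy all change on the way up; the first two changes, and minus the temperature times the third, make the electronic barrier a free energy of activation. This step's barrier goes from 67.2 kcal/mol in electronic energy to 64.6 kcal/mol in free energy: by -2.6 kcal/mol. Four in five of 270 counted steps of the class show a correction from -6.1 kcal/mol to -2.0 kcal/mol, median -3.1 kcal/mol; this step's correction lies inside that range. A margin of 3.0 kcal/mol around the electronic barrier less 3.1 kcal/mol took in at least four in five of these steps: keep it for a further step. Tried on this step: 67.2 kcal/mol with 3.1 kcal/mol taken off comes to 64.1 kcal/mol; the calculation gives 64.6 kcal/mol: 0.5 kcal/mol off, inside the margin.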